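`O=c1o[c:5](C(F)(F)F)[cH:7][cH:3][cH:9]1.FC(F)(F)[C:1]#[CH:8]>>O=C1O[C@:5]2(C(F)(F)F)[CH:7]=[CH:3][C@H:9]1[C:1](C(F)(F)F)=[CH:8]2`

`C[c:5]1oc(=O)[cH:9][cH:3][cH:7]1.FC(F)(F)[C:1]#[CH:8]>>C[C@:5]12OC(=O)[C@H:9]([CH:3]=[CH:7]1)[C:1](C(F)(F)F)=[CH:8]2`

Each of the two reactions drawn here, read from left to right, is a Diels-Alder reaction of a 2-pyrone with an alkyne.

The single change between the two structures is the group on C5: a trifluoromethyl group in the trifluoromethyl member, a methyl group in the methyl member. In each member the diene is a pyrone, a six-membered ring of five carbons and one oxygen, with a carbonyl group on the carbon beside the ring oxygen. Running round the ring from that oxygen, the atoms are C5, C7, C3 and C9, and C9 is bonded to the carbonyl carbon. The partner is identical in the two members: a terminal alkyne whose C1 carries a trifluoromethyl group and whose C8 carries hydrogen. Two bonds form, C9-C1 and C5-C8, and no bond breaks. C1-C8, a triple bond in the alkyne, is a double bond in the product; C3-C7 rises to a double bond; C9-C3 and C7-C5 each drop to a single bond. The varied group therefore stands directly on an atom that gains a bond. Each product is a bridged bicyclic lactone with C5 and C9 as bridgeheads. Three bridges of two atoms link them: the ring oxygen with the carbonyl carbon, C7 with C3, and C8 with C1. In the product, C5 carries the varied group, and C9 keeps its hydrogen.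

All barriers here are electronic energies in the gas phase; a barrier means, for both members, the height above the separated molecules; one set of geometries, from B3LYP-D3(BJ)/def2-SVP, serves both levels; a gap is called only where it is larger than 1.0 kcal/mol.

The trifluoromethyl member comes to a barrier of 15.1 kcal/mol at B3LYP-D3(BJ)/def2-SVP, the methyl member to one of 16.4 kcal/mol; the trifluoromethyl member's is the lower by 1.3 kcal/mol.

For the trifluoromethyl member the barrier at B3LYP-D3(BJ)/def2-TZVP is 19.8 kcal/mol, for the methyl member it is 20.4 kcal/mol; the gap, 0.6 kcal/mol, is too close to call.

Between B3LYP-D3(BJ)/def2-SVP and B3LYP-D3(BJ)/def2-TZVP the two barriers move by +4.7 kcal/mol (the trifluoromethyl member) and +4.0 kcal/mol (the methyl member); the gap between the two, counted as the methyl member's barrier less the trifluoromethyl member's, changes from +1.3 kcal/mol to +0.6 kcal/mol, by 0.7 kcal/mol.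

Across 533 counted pairs of 315 reactions in this class, the same change of level moves a barrier by 3.7 kcal/mol in the median and a pair's gap by 0.5 kcal/mol, sizes without sign; eight of ten gaps move by 1.0 kcal/mol or less; of the 344 pairs whose gap is called at B3LYP-D3(BJ)/def2-SVP, the order is kept at B3LYP-D3(BJ)/def2-TZVP by 296, turned round by none and too close to call for 48; this pair is one of those counted.

As for a further pair of this class, what the gap is at B3LYP-D3(BJ)/def2-SVP serves as the estimate at B3LYP-D3(BJ)/def2-TZVP, and 1.0 kcal/mol is what eight of ten keep within; a barrier by itself moves by 3.7 kcal/mol in the median, at least twice as far as a gap (0.5 kcal/mol); how true either level is lies outside these numbers.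

For this pair the gap's move is 0.7 kcal/mol: within the 1.0 kcal/mol of eight in ten; the trifluoromethyl member has the lower barrier at B3LYP-D3(BJ)/def2-SVP; at B3LYP-D3(BJ)/def2-TZVP the two are too close to call.

How often such an estimate holds was counted on some computed cases of the class; for further cases it may hold less often.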